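`[H]/[N:11]=[CH:13]/[CH:14](C)[C:2]#N.[OH2:6]>>C[CH:14]([OH:6])[CH:13]([C:2]#N)[NH2:11]` is the first reaction, and `[H]/N=[C:4](\C)[OH:8].C=[C:9]=[CH:5]N>>[H]/N=[C:4](\C)[CH:5](N)[C:9](=C)[OH:8]` is the second reaction. Which has the higher barrier, the cyano imine taking up water or the hydroxy imine joining the amino allene, and what separates the two in electronic energy and in free energy?

Start with the first reaction and its imine, `[H]/[N:11]=[CH:13]/[CH:14](C)[C:2]#N`. Reading along the chain, N11 carries one hydrogen and a double bond to C13, C13 carries one hydrogen and is joined to C14, and C14 bears a methyl group, a hydrogen and the cyano group, whose carbon is C2. Water, `[OH2:6]`, brings O6 and the hydrogen H6. The product, `C[CH:14]([OH:6])[CH:13]([C:2]#N)[NH2:11]`, is an open chain again, but the groups sit on different carbons. C14 bears a hydroxyl group through O6 beside its methyl group, and C13 bears an amino group through N11 beside the cyano group. So the cyano group has moved over from C14 to C13, and the water has been split across the molecule, its oxygen on C14 and its hydrogen (the former H6) on N11. Bond by bond, C14-C2 breaks and C13-C2 forms. O6-H6 breaks, C14-O6 forms and N11-H6 forms. C13-N11 drops to a single bond. Three bonds form and two break in the same step, and the reacting atoms close a ring of six atoms at the transition state: C14, O6, H6, N11, C13 and C2. The methyl group on C14 is a spectator, on the same carbon at the start and at the end. The cyano group comes through whole, with C2 on a new neighbour. What is there at the end that was not there at the start is an amino group and a hydroxyl group on neighbouring carbons, and the imine is gone.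

Turn to the second reaction. Its hydroxy imine is `[H]/N=[C:4](\C)[OH:8]`: C4 bears a methyl group, a double bond to a nitrogen that carries a hydrogen, and a hydroxyl group through O8. Its amino allene is `C=[C:9]=[CH:5]N`: a methylene end, the central carbon C9 with a double bond on each side, and C5, which carries one hydrogen and an amino group. The product, `[H]/N=[C:4](\C)[CH:5](N)[C:9](=C)[OH:8]`, has a chain in which C4 is joined to C5 and C5 to C9. C4 keeps its methyl group and its double bond to nitrogen, and C5 keeps its amino group. C9 keeps its double bond to the methylene end and now bears the hydroxyl group through O8. That end of the product is an enol. The hydroxyl group has moved from C4 to C9, and O8 carries its hydrogen along. Bond by bond, C4-O8 breaks, C4-C5 forms and O8-C9 forms, and C5-C9 drops to a single bond. Two bonds form and one breaks in the same step, and the reacting atoms close a ring of four atoms at the transition state: C4, C5, C9 and O8. What is new at the end is a carbon-carbon link between the imine carbon and the old allene, and the allene itself is gone.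

Side by side, the drawings share a plan. In each reaction every atom of the starting materials ends up in the product, with nothing lost as a by-product. In each, a group changes carbons: the cyano group in the first reaction, the hydroxyl group in the second. In each, one double bond ends as a single bond: the imine double bond in the first reaction, an allene double bond in the second. The drawings part ways as well. The first reaction uses up its imine, while the second keeps one and gains an enol. The ring of reacting atoms has six members in the first reaction and four in the second.

Looking at where the bonds to hydrogen sit in the two drawings, one or more of the bonds that form or break in the first reaction end at a hydrogen atom, in the second reaction none does; both start from two molecules and end as one; the two are paired because their electronic barriers lie within 5.0 kcal/mol, their heavy atoms within three, they share no molecule and are not of one class.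

All barriers here stand at ωB97M-V/def2-TZVP on geometries from B3LYP-D3(BJ)/def2-SVP in the gas phase; each barrier is counted from the separated molecules. Zero-point and thermal terms come from a frequency calculation at B3LYP-D3(BJ)/def2-SVP, at 298.15 K.

The first reaction's barrier in kcal/mol: electronic energy 73.8; with zero-point energy 74.4; enthalpy 73.3; free energy (harmonic, 1 atm) 83.7; free energy (low modes after Grimme, 1 M) 82.0. The barrier of the second reaction, kind by kind, in kcal/mol: 71.1 (electronic energy), 70.9 (with zero-point energy), 70.1 (enthalpy), 83.7 (free energy, harmonic, 1 atm), 82.0 (free energy, low modes after Grimme, 1 M).

Moving the standard state from 1 atm to 1 M lowers both free-energy barriers by 1.9 kcal/mol at 298.15 K (RT ln 24.46): in each reaction two molecules become one saddle point. The low modes' treatment after Grimme moves the first reaction's barrier by about +0.2 and the second's by about +0.1 kcal/mol in the last step, apart from the standard state.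

The first reaction's barrier is the higher by 2.7 kcal/mol in electronic energy; in free energy (low modes after Grimme, 1 M) no more than 1.0 kcal/mol lies between the two. Step by step, the first reaction's barrier less the second's changes by +0.8 with zero-point energy, by -0.3 on the way to enthalpy, by -3.2 on the way to free energy and by 0.0 kcal/mol in the last step: together -2.7 kcal/mol, from +2.7 kcal/mol in electronic energy to 0.0 kcal/mol in free energy (low modes after Grimme, 1 M); a plus raises the first reaction's barrier against the second's. The largest of the four parts is that of the step to free energy; among pairs of this kind (a hydrogen at the changing bonds in one reaction alone; both from two molecules to one) chosen as this one is, computed alike, in which one step leads at all, it is that step in 42 of every 100; the step to free energy and zero-point energy pull against each other. Going from enthalpy to free energy (harmonic, 1 atm) moves the second reaction's barrier by +13.6 and the first reaction's by +10.4 kcal/mol: the second reaction's step is the higher by 3.2 kcal/mol. The first reaction: translation +10.2, rotation +2.8, vibrations -2.6 kcal/mol: together the step of +10.4 kcal/mol from enthalpy to free energy (harmonic, 1 atm). Of the second reaction's step of +13.6 kcal/mol from enthalpy to free energy (harmonic, 1 atm), translation gives +10.7, rotation +5.7, the vibrations -2.8 kcal/mol. The gap between the two steps comes from the motion of whole molecules (translation and rotation), 3.4 kcal/mol; 0.2 kcal/mol of it is taken back by the vibrations; in 82 of 100 pairs of this kind in which this step leads the larger of the two differences comes from the motion of whole molecules. In 67 of 100 pairs of this kind the zero-point step is the lower where a hydrogen is among the atoms whose bonds form or break; in this pair it is the other way round; here every pair of the kind is counted, whichever step leads, and only the two zero-point steps are compared.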